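`[H]/[N:8]=[CH:1]/[N:2]=[C:9](/O)[C:3](C)=[CH2:6]`

Student: If a paper quotes a barrier for this ring closure, how does that number depend on the level it was obtained at?

Tutor: Begin with the ring of atoms in which the bonds change. At the saddle point the reacting atoms N8, C1, N2, C9, C6 and C3 form a ring of six. The starting molecule is `[H]/[N:8]=[CH:1]/[N:2]=[C:9](/O)[C:3](C)=[CH2:6]`, an open chain. N8 carries a hydrogen and is doubly bonded to C1. C1 is singly bonded to N2, and N2 is doubly bonded to C9, the carbon that bears the hydroxyl group. C9 is joined to C3, which carries a methyl group and a double bond to the methylene carbon C6.

The product is `C[C:3]12[NH:8][CH:1]=[N:2][C:9]1(O)[CH2:6]2`. Reading one drawing against the other gives the changes. C3-N8 forms, which joins the nitrogen end of the chain to the methyl-bearing carbon. C9-C6 forms as well, which ties the methylene carbon to the hydroxyl-bearing carbon. Two bonds form and none breaks. C3-C6 drops to a single bond, C1-N8 drops to a single bond, C9-N2 drops to a single bond, and C1-N2 rises to a double bond. The drawn product therefore holds a ring of three carbons, C3, C6 and C9, that shares its C3-C9 edge with a ring of five atoms containing both nitrogens.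

Now to your question, which splits into several. How high is the saddle point above the open chain? What does each of the other levels give on the same set of optimised structures? How much energy separates the two ends of the path? Before any number, the convention: the level is B3LYP-D3(BJ)/def2-SVP in the gas phase and the energies are given in electronic energy, unless something else is named; a barrier is counted from the minimum at the reactant end of the path.

The saddle point and the minima on either side of it were optimised once, and every other level is a single point on those structures. For the climb, with the saddle point and the minima on both sides kept as optimised at B3LYP-D3(BJ)/def2-SVP, the barrier in electronic energy above the minimum at the reactant end of the path in the gas phase comes to 49.4 kcal/mol at B3LYP-D3(BJ)/def2-SVP, 49.7 kcal/mol at B3LYP/def2-SVP, 51.6 kcal/mol at M06-2X/def2-TZVP and 50.9 kcal/mol at ωB97M-V/def2-TZVP.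

The reaction energies deserve a paragraph of their own. The geometry's own level yields a reaction energy of 2.4 kcal/mol in electronic energy between the minima at the two ends of the path at B3LYP-D3(BJ)/def2-SVP in the gas phase. Next stands a reaction energy of 2.6 kcal/mol in electronic energy between the minima at the two ends of the path at B3LYP/def2-SVP//B3LYP-D3(BJ)/def2-SVP in the gas phase. Then comes a reaction energy of -0.7 kcal/mol in electronic energy between the minima at the two ends of the path at M06-2X/def2-TZVP//B3LYP-D3(BJ)/def2-SVP in the gas phase. The fourth value is a reaction energy of 0.4 kcal/mol in electronic energy between the minima at the two ends of the path at ωB97M-V/def2-TZVP//B3LYP-D3(BJ)/def2-SVP in the gas phase.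

That leaves the shifts of the barrier against the geometry's own level, in the same order of levels. To start, in electronic energy in the gas phase, the change from B3LYP-D3(BJ)/def2-SVP to B3LYP/def2-SVP//B3LYP-D3(BJ)/def2-SVP moves the barrier, counted from the minimum at the reactant end of the path, by 0.3 kcal/mol, which counts as about the same. Next, in electronic energy in the gas phase, the change from B3LYP-D3(BJ)/def2-SVP to M06-2X/def2-TZVP//B3LYP-D3(BJ)/def2-SVP raises the barrier, counted from the minimum at the reactant end of the path, by 2.2 kcal/mol. Finally, in electronic energy in the gas phase, the change from B3LYP-D3(BJ)/def2-SVP to ωB97M-V/def2-TZVP//B3LYP-D3(BJ)/def2-SVP raises the barrier, counted from the minimum at the reactant end of the path, by 1.5 kcal/mol.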